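What sits on the reacting atoms? Read it off the reaction as you see it drawn: `COC(=O)[C@@:8]12C[C@@H](c3ncco3)[C@@H:1]([CH:4]=[CH:5]1)[O:7][C:9]2=O>>COC(=O)[C:8]1=[CH:5][CH:4]=[CH:1][C@H](c2ncco2)C1.O=[C:9]=[O:7]`. The step drawn here, read from left to right, is a retro-Diels-Alder loss of carbon dioxide from the bicyclic adduct of a 2-pyrone and an alkene. Now take the reactant atom by atom. C8 is a quaternary carbon: it carries the methyl ester group, the lactone carbonyl carbon C9, the alkene carbon C5 and a methylene group. C1 is the bridgehead at the other end: it carries one hydrogen, the ring oxygen O7, the alkene carbon C4 and a ring carbon that bears the oxazole ring, and that carbon links through the methylene group back to C8. What joins C8 and C1, then? Three bridges of two atoms each: C5 and C4, joined by the double bond; C9 and O7, the lactone, with C9 also holding its carbonyl oxygen; and the carbon pair with the oxazole ring on it. Which bonds break? Two of them, C8-C9 and C1-O7, and these are the two that hold the lactone bridge to the rest of the molecule. You see C9 leave with O7 and its carbonyl oxygen as carbon dioxide, where O7-C9 rises to a double bond. What is new in the carbon ring? C8-C5 rises to a double bond, C5-C4 drops to a single bond and C4-C1 rises to a double bond, which gives a cyclohexadiene with its two double bonds joined through C5-C4. C8 now bears the methyl ester group on a double bond, and C1 is a doubly bonded carbon next to the carbon with the oxazole ring. Gas phase, electronic energies, barriers from the reactant at its lowest located minimum; the geometries come from B3LYP-D3(BJ)/def2-SVP. The barrier of this step: 30.1 kcal/mol at B3LYP-D3(BJ)/def2-SVP; 27.9 kcal/mol at B3LYP-D3(BJ)/def2-TZVP; the move, -2.2 kcal/mol. Its class, 244 steps computed alike, has a median of -2.4 kcal/mol for that change, with eight of ten from -3.0 kcal/mol to -1.9 kcal/mol: this step lies inside that span. To estimate the barrier at B3LYP-D3(BJ)/def2-TZVP of a next step computed alike, take its barrier at B3LYP-D3(BJ)/def2-SVP, add the median of the class and keep 0.6 kcal/mol as allowance; eight of ten or more of the counted steps lay inside. Left as it stands, this step's 30.1 kcal/mol at B3LYP-D3(BJ)/def2-SVP lies 2.2 kcal/mol from its barrier at B3LYP-D3(BJ)/def2-TZVP; with the median added the sum reads 27.7 kcal/mol and misses by 0.2 kcal/mol: within the allowance. This step is one of the 244 steps counted. With the geometries unchanged, a better level, ωB97M-V/def2-TZVP, gives this step a barrier of 37.1 kcal/mol.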